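How much does the barrier of `C#[C:7]/[C:6](N)=[N:8]\[C:3](C)=O>>C#[C:7][C:3](C)=O.N[C:6]#[N:8]` depend on the level of theory I pick?

Let us start with the bonds. C3-C7 forms, C6-C7 breaks and C3-N8 breaks. C6-N8 is drawn as a double bond on the left of the arrow and as a triple bond on the right. Now read the drawing once more. In the reactant, the ethynyl group sits on C6, which also carries the amino group. N8 links C6 to C3, and C3 bears the methyl group and the carbonyl oxygen. In the products, the ethynyl group sits on C3, while C6 leaves with its amino group and with N8. One molecule therefore becomes two. At the saddle point, the reacting atoms C3, C7, C6 and N8 form a ring of four atoms.

The saddle point and the minima on both sides of it were optimised at B3LYP-D3(BJ)/def2-SVP, so that is the geometry's own level. Every other level you will meet in this answer is a single point on those structures.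

Your question now has several parts. How high is the saddle point above the reactant end of the path? What energy separates the two ends? And how far do those numbers differ from level to level while the structures stay as they are?

What follows is electronic energy at B3LYP-D3(BJ)/def2-SVP in the gas phase wherever nothing else is named, with each barrier counted from the minimum at the reactant end of the path. For this step the calculation gives a barrier of 85.6 kcal/mol in electronic energy above the minimum at the reactant end of the path at B3LYP-D3(BJ)/def2-SVP in the gas phase. The path as a whole carries a reaction energy in electronic energy between the minima at the two ends of the path at B3LYP-D3(BJ)/def2-SVP in the gas phase that comes to 21.4 kcal/mol.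

Now we can visit the other levels in turn, beginning with the one that shares its basis set with the geometry's own level, B3LYP/def2-SVP. The step here has a barrier of 86.7 kcal/mol in electronic energy above the minimum at the reactant end of the path at B3LYP/def2-SVP//B3LYP-D3(BJ)/def2-SVP in the gas phase. The path as a whole comes with a reaction energy in electronic energy between the minima at the two ends of the path at B3LYP/def2-SVP//B3LYP-D3(BJ)/def2-SVP in the gas phase that comes to 21.1 kcal/mol. Set against the starting point, going from B3LYP-D3(BJ)/def2-SVP to B3LYP/def2-SVP//B3LYP-D3(BJ)/def2-SVP, in electronic energy in the gas phase, raises the barrier, counted from the minimum at the reactant end of the path, by 1.1 kcal/mol.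

Two levels remain, and these two share a basis set. Take them one at a time. The step now has a barrier of 86.9 kcal/mol in electronic energy above the minimum at the reactant end of the path at M06-2X/def2-TZVP//B3LYP-D3(BJ)/def2-SVP in the gas phase. For the two ends of the path, the calculation arrives at a reaction energy in electronic energy between the minima at the two ends of the path at M06-2X/def2-TZVP//B3LYP-D3(BJ)/def2-SVP in the gas phase that comes to 17.7 kcal/mol. As a shift, going from B3LYP-D3(BJ)/def2-SVP to M06-2X/def2-TZVP//B3LYP-D3(BJ)/def2-SVP, in electronic energy in the gas phase, raises the barrier, counted from the minimum at the reactant end of the path, by 1.3 kcal/mol.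

That leaves the last level on our way. Here the step has a barrier of 87.1 kcal/mol in electronic energy above the minimum at the reactant end of the path at ωB97M-V/def2-TZVP//B3LYP-D3(BJ)/def2-SVP in the gas phase. The two ends of the path are separated by a reaction energy in electronic energy between the minima at the two ends of the path at ωB97M-V/def2-TZVP//B3LYP-D3(BJ)/def2-SVP in the gas phase that comes to 18.3 kcal/mol. And as a shift, going from B3LYP-D3(BJ)/def2-SVP to ωB97M-V/def2-TZVP//B3LYP-D3(BJ)/def2-SVP, in electronic energy in the gas phase, raises the barrier, counted from the minimum at the reactant end of the path, by 1.5 kcal/mol.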